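Two molecules react here, and the drawing tells what sits at their reacting atoms: `COC(=O)[N:6]=[N+:3]=[N-:4].COC(=O)OC[C:8]#[CH:1]>>COC(=O)OC[c:8]1[n:6](C(=O)OC)[n:3][n:4][cH:1]1`. The step drawn here, read from left to right, is a 1,3-dipolar cycloaddition of an azide to an alkyne. The azide `COC(=O)[N:6]=[N+:3]=[N-:4]` is a chain of three nitrogens, N6, N3 and N4. N6 carries a methoxycarbonyl group through its carbonyl carbon, N3 in the middle bears the formal positive charge, and N4 at the open end bears the formal negative charge and has nothing else attached. The alkyne `[CH:1]#[C:8]COC(=O)OC` has its triple bond between C1 and C8. C1 is the terminal carbon and carries a hydrogen. C8 carries a methylene group, and the oxygen on that methylene is bonded to a carbonyl carbon with a methoxy group, which makes the side chain a methyl carbonate. Two bonds form: N6-C8 joins the nitrogen bearing the methoxycarbonyl group to the alkyne carbon bearing the methylene, and N4-C1 joins the end nitrogen to the terminal carbon. The product `COC(=O)OC[c:8]1[cH:1][n:4][n:3][n:6]1C(=O)OC` contains a five-membered ring of C8, N6, N3, N4 and C1 in that sequence, with three nitrogens and two carbons, and the formal charges of the azide are gone. C8-C1, a triple bond in the alkyne, is a ring bond in the product, and N3-N4 is a ring bond as well. The methoxycarbonyl group on N6 and the methylene on C8 stand on neighbouring ring atoms. Nothing was optimised in a solvent model: the gas-phase geometries are kept, and the energy in such a model is computed on them as they are; barriers are told in electronic energy, at B3LYP-D3(BJ)/def2-SVP; a barrier is counted from the separated molecules. This step's barrier is 15.7 kcal/mol in a conductor-like polarizable continuum model of acetonitrile and 14.5 kcal/mol in the SMD (solvation model based on density) continuum model of acetonitrile: a change of -1.2 kcal/mol. Taking the 465 counted steps of the class together, this change of model moves the barrier by -1.1 kcal/mol in the median; -1.3 kcal/mol to -0.8 kcal/mol covers eight of ten steps; this step is one of the counted; it lies within that span. Should a further step of the class come up, to get the barrier in the SMD model of acetonitrile, take 1.1 kcal/mol off the one in the conductor-like model of acetonitrile, the margin being 0.3 kcal/mol (so far does the span reach from its median); no error of a continuum model is in that margin, only the spread of the shift. For the step at hand, 15.7 kcal/mol less 1.1 kcal/mol gives 14.6 kcal/mol, beside 14.5 kcal/mol computed in the SMD model of acetonitrile, so that 0.1 kcal/mol lies between the two, inside the margin; with nothing taken off the gap would be 1.2 kcal/mol. On the same geometries the more reliable ωB97M-V/def2-TZVP puts this step's gas-phase barrier 7.6 kcal/mol higher than B3LYP-D3(BJ)/def2-SVP does.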